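`c1coc([C:8]2=[CH:1][CH2:9][N:6]=[N:4][CH2:7]2)c1`

A: The one position that varies is the group on C8, and five groups are tried there: 2-furyl, 3-pyridyl, cyclobutyl, oxazol-2-yl and hydrogen. The 2-furyl member, with its labels, runs `c1coc([C:8]2=[CH:1][CH2:9][N:6]=[N:4][CH2:7]2)c1>>c1coc([C:8]([CH:1]=[CH2:9])=[CH2:7])c1.[N:4]#[N:6]`.

B: What does the ring look like in the reactant?

A: In `[CH:1]1=[C:8](c2ccco2)[CH2:7][N:4]=[N:6][CH2:9]1` the ring has six atoms: C8, C1, C9, N6, N4 and C7. Carbons C8 and C1 share a double bond, and nitrogens N4 and N6 share another.

B: Which bonds change?

A: Two bonds break, C7-N4 and C9-N6. Atoms N4 and N6 leave as `N#N`, joined by a triple bond. C8-C1 drops to a single bond. C7-C8 rises to a double bond, and C1-C9 rises to a double bond. The carbon product is the diene `C=CC(=C)c1ccco1`. All five members make these changes at the same labels.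

B: Does the varied group take part in any of this?

A: As drawn, the bond that joins it to C8 stays intact, and none of its own bonds stands among those that change.

B: Then where does it stand relative to the two breaking bonds?

A: C8 is bonded directly to C7, and C7 holds N4. C9 lies two bonds from C8, reached through C1, and C9 holds N6. The group therefore stands at different distances from the two breaking bonds. With hydrogen on C8, C7 and C9 are equivalent as drawn, and N4 and N6 likewise. With any of the other four groups, the two sides of the ring differ.

B: How do you sort the five by what is drawn?

A: By what is attached to C8. The 2-furyl and oxazol-2-yl groups are five-membered rings, each joined through a carbon that is bonded to the ring oxygen. In oxazol-2-yl that same carbon is also bonded to the ring nitrogen. The 3-pyridyl group is a six-membered ring whose nitrogen lies three bonds from C8. Cyclobutyl is a saturated four-membered carbon ring with no atom other than carbon in it. Hydrogen brings no ring at all.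

B: Does any group put oxygen or nitrogen directly on C8?

A: None does. Each of the four ring groups is attached through a carbon.

B: What is open, then? I want the height of the barrier for each group, the reaction energy, and the state of C7-N4 and C9-N6 at the transition state.

A: Energies come next. Barriers are counted from the reactant at its lowest located minimum; unless something else is named they are given in electronic energy, in the gas phase, at ωB97M-V/def2-TZVP//B3LYP-D3(BJ)/def2-SVP. Take two of the ring groups side by side: the barrier in electronic energy above the reactant at its lowest located minimum at ωB97M-V/def2-TZVP//B3LYP-D3(BJ)/def2-SVP in the gas phase for the 2-furyl member, 13.5 kcal/mol, and that for the 3-pyridyl member, 12.9 kcal/mol, are about the same. The next pair goes the same way: the barrier in electronic energy above the reactant at its lowest located minimum at ωB97M-V/def2-TZVP//B3LYP-D3(BJ)/def2-SVP in the gas phase for the cyclobutyl member, 13.8 kcal/mol, and that for the oxazol-2-yl member, 13.4 kcal/mol, are about the same. The remaining member has a 12.5 kcal/mol barrier in electronic energy above the reactant at its lowest located minimum at ωB97M-V/def2-TZVP//B3LYP-D3(BJ)/def2-SVP in the gas phase for the hydrogen member.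

B: How wide is the whole spread?

A: The calculation finds a range of 1.3 kcal/mol between the lowest and the highest value of the barrier in electronic energy above the reactant at its lowest located minimum at ωB97M-V/def2-TZVP//B3LYP-D3(BJ)/def2-SVP in the gas phase in the series.

B: Does the reaction energy change from member to member as well?

A: In rising order of the reaction energy in electronic energy between the separate, relaxed molecules of the two sides at ωB97M-V/def2-TZVP//B3LYP-D3(BJ)/def2-SVP in the gas phase: the hydrogen member, -37.0 kcal/mol; the 3-pyridyl member, -35.6 kcal/mol, and the cyclobutyl member, -35.6 kcal/mol, about the same; the 2-furyl member, -33.6 kcal/mol, and the oxazol-2-yl member, -33.6 kcal/mol, about the same.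

B: Now the transition state itself. What measure do you use for the breaking bonds?

A: By bond order is meant the Wiberg bond order in the IAO basis, at B3LYP-D3(BJ)/def2-SVP. On that measure, the transition state is early in all five members. Two members can stand for the progress: the two breaking bonds have made 39% of their change in bond order on average at the transition state of the 2-furyl member, and the two breaking bonds have made 38% of their change in bond order on average at the transition state of the hydrogen member.

B: That is an average over two bonds. How evenly do the two change?

A: In rising order of the synchronicity at the transition state: the oxazol-2-yl member, 0.88, and the 2-furyl member, 0.92, and the 3-pyridyl member, 0.92, about the same; the cyclobutyl member, 0.98, and the hydrogen member, 1.00, about the same.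

B: Can we see that in the distances? Begin with the two members that carry no oxygen or nitrogen in the group.

A: With hydrogen on C8, C7-N4 at the transition state of the hydrogen member, 1.83 Å, and C9-N6, 1.83 Å, are about the same, and C9-N6 and C7-N4 are about equally far along at the transition state of the hydrogen member. The four-membered carbon ring gives this: C7-N4 at the transition state of the cyclobutyl member, 1.83 Å, and C9-N6, 1.85 Å, are about the same, and C9-N6 and C7-N4 are about equally far along at the transition state of the cyclobutyl member.

B: And the three groups with oxygen or nitrogen in their rings?

A: Take the five-membered rings in turn: C7-N4 at the transition state of the 2-furyl member, 1.80 Å, is shorter than C9-N6, 1.88 Å, and C7-N4 at the transition state of the oxazol-2-yl member, 1.76 Å, is shorter than C9-N6, 1.90 Å. The six-membered ring completes the set: C9-N6 at the transition state of the 3-pyridyl member, 1.88 Å, is longer than C7-N4, 1.79 Å.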